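Take the reaction as drawn, `Fc1c(F)c(F)c(N2[CH2:5][CH:8]=[CH:6][CH2:4]2)c(F)c1F>>Fc1c(F)c(F)c(-n2[cH:5][cH:8][cH:6][cH:4]2)c(F)c1F.[H][H]`, and look at what sits on the reacting atoms. The two carbons that give up hydrogen are C5 and C4. Each is a methylene end of the ring in `Fc1c(F)c(F)c(N2[CH2:5][CH:8]=[CH:6][CH2:4]2)c(F)c1F`: C5 carries H5 and a second hydrogen, and C4 carries H4 and a second hydrogen. Each of these two carbons is bonded to the ring nitrogen on one side and to a carbon of the ring's double bond on the other: C5 to C8, and C4 to C6. What stands next to them, then? On C8 and C6 you find one hydrogen each and nothing else. And what does the nitrogen carry? It carries a pentafluorophenyl group, a six-membered carbon ring with five fluorine atoms, bonded to the nitrogen through its sixth carbon. All the fluorine atoms stand on that outer ring, and C4, C5, C6 and C8 carry none. C5 and C4 have the same kinds of neighbours.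

The step drawn here, read from left to right, is a loss of dihydrogen from a five-membered ring (a 1,4-elimination across the ring).

Which bonds change? Two bonds break, H5-C5 and C4-H4. One bond forms, H5-H4, and it joins the two hydrogens into the dihydrogen molecule, `[H][H]`. Note that H5 and H4 start on different carbons, and that C5 and C4 are bonded to each other through no direct bond at all: the nitrogen stands between them on one side of the ring, C8 and C6 on the other.

And what happens in the ring? C5-C8 rises to a double bond. C6-C4 rises to a double bond. C8-C6 drops to a single bond. The ring keeps its five atoms, the nitrogen, C5, C8, C6 and C4, and none of its bonds breaks. Each of C5 and C4 keeps its second hydrogen. The pentafluorophenyl group stays on the nitrogen, and the product `Fc1c(F)c(F)c(-n2cccc2)c(F)c1F` is the pyrrole that carries this group on its nitrogen.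

So you have one bond to make, two to break and three ring bonds to change in order. How far have they come at the saddle point of this path?

At B3LYP-D3(BJ)/def2-SVP in the gas phase: electronic energies, counted from the minimum at the reactant end of the path; a bond's progress is the share made of its change in Wiberg bond order between the path's two ends. 52.9 kcal/mol is the barrier, +8.3 kcal/mol the reaction energy. At the saddle point H5-H4 measures 1.10 Å (bond order 0.40), H5-C5 measures 1.50 Å (bond order 0.48) and C4-H4 measures 1.50 Å (bond order 0.48). 46%: so far, on the mean, the three forming and breaking bonds have come at the saddle point; over 159 steps of the class, computed alike, the median is 47%, and the middle eight tenths run from 45% to 55%: this step lies at the lower edge of that span, within a point of its end. These steps split at their median reaction energy, +9.0 kcal/mol: the less uphill half has its saddle points at a median of 45%, the other half at 48%: in this class the bonds have come less far at the saddle points of the less uphill steps; this step is of the less uphill half. Three classes computed alike, in the order of their median reaction energies, each with that median and with the median of how far the bonds have come at its saddle points: a ring closure of an N-acyl nitrile imine to a 1,3,4-oxadiazole, 44 steps: -31.9 kcal/mol, 16%; a hetero-Diels-Alder reaction of a diene with a heterodienophile, 616 steps: -15.4 kcal/mol, 43%; this step's class, 159 steps: +9.0 kcal/mol, 47%. Within 8 points of the median of this step's class: there lie eight of ten or more of its steps, and so much a next step of the class has to allow for; less far the less uphill that next step is. At the more reliable ωB97M-V/def2-TZVP the median reaction energy for the ring closure of an N-acyl nitrile imine to a 1,3,4-oxadiazole would be about -41 kcal/mol in place of -31.9 kcal/mol.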